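`Cl[C:2]([CH:6]=[CH2:4])=[CH2:1].O=C[C:7](F)=[CH2:5]`

The question is what putting a methyl group in place of the chloro group on C2 does to the barrier and the transition state of this cycloaddition. As drawn, the chloro member is `Cl[C:2]([CH:6]=[CH2:4])=[CH2:1].O=C[C:7](F)=[CH2:5]>>O=C[C@@:7]1(F)[CH2:1][C:2](Cl)=[CH:6][CH2:4][CH2:5]1`. The varied group stands on C2, an inner carbon of the diene that gains no new bond and is joined to C1, a methylene end. The methyl member uses the diene `[CH2:4]=[CH:6][C:2](=[CH2:1])C` with the same partner, `[CH2:5]=[C:7](F)C=O`. In that partner, C7 carries the fluorine and the formyl group, and C5 is a methylene end. Two bonds form, C4-C5 and C1-C7, and C6-C2 rises to a double bond, while C1-C2, C4-C6 and C5-C7 drop to single bonds. The product of the chloro member, `O=C[C@]1(F)CCC=C(Cl)C1`, has a six-membered ring.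

The forecaster argued that the group on C2 would act mainly through electronics. It reasoned that a methyl group would push density onto the diene's termini and narrow the orbital gap to the partner. The forecaster thought that the lone pairs of chlorine would donate and that its inductive pull would withdraw, and it judged the net effect close to neutral or slightly deactivating relative to methyl. The forecaster concluded that the methyl member should have the lower barrier, and it guessed a value for the gap.

Here the level is ωB97M-V/def2-TZVP//B3LYP-D3(BJ)/def2-SVP in the gas phase, energies are told in electronic energy and a barrier is measured from the separated molecules, save where something else is named. The blind forecast that the methyl member would have the lower barrier holds: the barrier in electronic energy above the separated molecules at ωB97M-V/def2-TZVP//B3LYP-D3(BJ)/def2-SVP in the gas phase for the chloro member, 18.0 kcal/mol, is higher than that for the methyl member, 16.9 kcal/mol. The barrier in electronic energy above the separated molecules at ωB97M-V/def2-TZVP//B3LYP-D3(BJ)/def2-SVP in the gas phase of the chloro member lies 1.1 kcal/mol above that of the methyl member. On the size of that gap, the blind forecast of 1.5 kcal/mol for the gap by which the methyl member would lie below the other, both barriers taken in electronic energy above the separated molecules at ωB97M-V/def2-TZVP//B3LYP-D3(BJ)/def2-SVP in the gas phase, came out 0.4 kcal/mol too large, which counts as a hit.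

Now the two transition states, where bond orders are Wiberg bond orders in the IAO basis, at B3LYP-D3(BJ)/def2-SVP. The varied group stands on C2, and C2 is bonded to C1. The bond to ask about now is C1-C7. C1-C7 at the transition state of the methyl member, 2.56 Å, is longer than that bond at the transition state of the chloro member, 2.52 Å. The other new bond is C4-C5. The two members are about the same in the C4-C5 distance and the mean share of their change in bond order that the two forming bonds have made, all at the transition state. At the transition state of the chloro member, C1-C7 is less advanced than C4-C5, with 2.06 Å for C4-C5 and 2.52 Å for C1-C7 at the transition state of the chloro member. At the transition state of the methyl member, C4-C5 is further along than C1-C7, with 2.04 Å for C4-C5 and 2.56 Å for C1-C7 at the transition state of the methyl member. As to how evenly the two new bonds change, the synchronicity at the transition state of the chloro member, 0.64, is larger than that at the transition state of the methyl member, 0.58. The transition state is early in both members.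

The step ends at the products, and the reaction energy in electronic energy between the separate, relaxed molecules of the two sides at ωB97M-V/def2-TZVP//B3LYP-D3(BJ)/def2-SVP in the gas phase for the methyl member, -50.1 kcal/mol, and that for the chloro member, -50.3 kcal/mol, are about the same. The barrier in electronic energy above the separated molecules at B3LYP-D3(BJ)/def2-SVP in the gas phase for the chloro member, 10.5 kcal/mol, is higher than that for the methyl member, 8.5 kcal/mol.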